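On seeing the two structures, the forecaster thought of a cycloaddition in which a dipole with three reacting atoms would add across a carbon-carbon double bond. Let us put the molecules on the board before we follow that thought. Partner A is `[CH2-:7][N+:6]#[C:9]CC`, which bears N6, C7 and C9, and partner B is `[CH2:3]=[CH:2]SC`, which bears C2 and C3. The labelled reaction is `CC[C:9]#[N+:6][CH2-:7].CS[CH:2]=[CH2:3]>>CC[C:9]1=[N:6][CH2:7][CH2:3][C@H:2]1SC`. As drawn, C7 carries the formal negative charge and N6 the formal positive one. C2 bears the methylthio group, and C3 is the unsubstituted methylene end of the alkene. The new bonds are C9-C2, which forms, and C7-C3, which forms as well. The product `CCC1=NCC[C@H]1SC` is a five-membered ring.

Now the reasoning from the structures alone. The forecaster reasoned that the electron density of the dipole would sit mainly on C7, and that C7 should therefore seek the terminal alkene carbon C3. It reasoned that C9 would be the electrophilic end, and that the sulfur-bearing C2 should be its sensible partner, but this mistakes the alkene's polarity: the methylthio donor makes C3, not C2, the nucleophilic carbon. The forecaster concluded that C7-C3 would be clearly more advanced at the saddle point, and that C9-C2 should be noticeably longer. On the barrier, the forecaster argued that a nucleophilic dipole would find no good electronic match in an alkene with a donor group, so the climb should be moderate. The forecaster thought that both new bonds would still be long and that both partners would be only slightly distorted, so it expected an early transition state.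

We turn to the calculation and start with geometry. What separation does the carbon next to sulfur keep from the dipole? The optimised saddle point shows a C9-C2 distance of 2.39 Å at the transition state. For this bond, the forecast of 2.52 Å for C9-C2 came out 0.13 Å too long, which counts as a hit. At the methylene ends of the two partners we find a C7-C3 distance of 2.52 Å. The forecast of 2.20 Å for C7-C3 came out 0.32 Å too short. Side by side, C9-C2 at the transition state, 2.39 Å, is shorter than C7-C3, 2.52 Å. On these distances, the guess that C7-C3 would be clearly more advanced and C9-C2 noticeably longer does not hold. For reference, the ring ends up with a C9-C2 distance of 1.52 Å at the product end of the path and a C7-C3 distance of 1.55 Å.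

Distances are one measure; how much bonding do they hold? A word on definitions: the bond orders are of Wiberg's kind, in the IAO basis and the charges are IAO charges, at B3LYP-D3(BJ)/def2-SVP. On that scale, the bond order of C9-C2 at the transition state, 0.23, and that of C7-C3, 0.25, are about the same. The alkene bond appears as C2-C3 with a bond order of 1.67 at the transition state, and within the dipole we have C7-N6 with a bond order of 1.42. The analysis assigns a synchronicity of 0.98 at the transition state. Following the path itself, along the path C7-C3 and C9-C2 change together, and along the path the bonds change in one stage. We can also ask which way the electrons move between the two molecules: partner A has given up 0.11 e of charge at the transition state.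

How far along is all of this? In terms of progress, on average the two forming bonds stand at 24% of their change in bond order at the transition state. On where the saddle point lies, the blind forecast that the transition state would be early holds: the transition state is early.

That leaves the energies, and we fix the convention before writing any on the board: the level is ωB97M-V/def2-TZVP//B3LYP-D3(BJ)/def2-SVP in the gas phase and the energies are given in electronic energy, unless something else is named; a barrier is counted from the complex of the two partners. The whole step comes with a -73.3 kcal/mol reaction energy in electronic energy between the minima at the two ends of the path at ωB97M-V/def2-TZVP//B3LYP-D3(BJ)/def2-SVP in the gas phase. The climb to the saddle point is an 11.6 kcal/mol barrier in electronic energy above the complex of the two partners at ωB97M-V/def2-TZVP//B3LYP-D3(BJ)/def2-SVP in the gas phase. Here the blind forecast of 11.0 kcal/mol for the barrier in electronic energy above the complex of the two partners at ωB97M-V/def2-TZVP//B3LYP-D3(BJ)/def2-SVP in the gas phase came out 0.6 kcal/mol too low, which counts as a hit.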